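The bonds to be made and broken are named by the atom labels of the reaction as drawn: `CC[CH2:7][C:9](C)(C)[N+:4](=[O:1])[O-:5]>>CC[CH:7]=[C:9](C)C.[N:4](=[O:1])[OH:5]`. The step drawn here, read from left to right, is a five-centre loss of nitrous acid from a nitroalkane. H7-O5 is the one bond that forms; H7-C7 and C9-N4 are the two that break. The reactant `CC[CH2:7][C:9](C)(C)[N+:4](=[O:1])[O-:5]` is a neutral nitroalkane, and its nitro group is drawn with formal charges: N4 carries the positive charge, O1 is double-bonded to N4, and O5 is single-bonded to N4 and carries the negative charge. N4 stands on C9, which bears three carbon neighbours besides: C7 and two methyl groups. C9 therefore holds no hydrogen of its own. C7 is the methylene carbon joined to C9, and it bears H7, one further hydrogen and an ethyl group. The two methyl groups on C9 carry hydrogens too, and the step as drawn uses H7 on C7 alone. In the reactant, H7 and O5 are linked through a chain of bonds: H7 to C7, C7 to C9, C9 to N4, N4 to O5. N4-O5 is drawn as a single bond on both sides of the arrow, and N4-O1 as a double bond on both sides. C7-C9 rises to a double bond. The products are two neutral molecules: the alkene `CC[CH:7]=[C:9](C)C`, whose new double bond joins C7, now bearing one hydrogen and the ethyl group, to C9, now bearing its two methyl groups; and `[O:1]=[N:4][OH:5]`, in which O5 bears the former H7 and N4 carries no formal charge. B3LYP-D3(BJ)/def2-SVP for energies, geometries and harmonic frequencies alike, an ideal gas at 298.15 K and 1 atm; in this class one molecule passes through the saddle point, and barriers count from the reactant at its lowest located minimum. From electronic to Gibbs free energy a barrier adds three changes: zero-point energy, thermal enthalpy, and entropy times minus the temperature. In electronic energy 43.1 kcal/mol, in free energy 37.4 kcal/mol: this reaction's correction comes to -5.7 kcal/mol. By itself the entropy term is -0.7 kcal/mol: on one molecule's way to the saddle point, translation and nearly all rotation stay as they were. 37 reactions counted for the class: a median correction of -5.2 kcal/mol, four in five between -5.7 kcal/mol and -4.7 kcal/mol; here it lies at the lower end of that range. Taking 5.2 kcal/mol off the electronic barrier of each of these reactions gave the one in free energy to within 0.5 kcal/mol in at least four cases in five: the margin to keep. Here: 37.9 kcal/mol with the median correction, 37.4 kcal/mol by the calculation: 0.5 kcal/mol apart, inside the margin.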